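Let us put the step on the board: `c1(O)c(c(C)nn1-c1nc2ccccc2[nH]1)C[C:4]#[CH:5].[N+:2](=[N-:3])=[N:6]Cc1ccc(cc1)F>>Oc1n(nc(C)c1C[c:4]1[cH:5][n:3][n:2][n:6]1Cc1ccc(cc1)F)-c1nc2ccccc2[nH]1`.

On the left, the substrate has a terminal alkyne. C5 carries only its hydrogen. C4 carries a methylene, and that methylene joins a ring carbon flanked by a methyl-bearing carbon and a hydroxyl-bearing carbon. In the fluorobenzyl azide, N6 bears the benzylic methylene, N2 sits in the middle with its formal positive charge, and N3 is the bare terminal nitrogen with its formal negative charge.

Now the bonds. C5-N3 and C4-N6 are the two that form. C5-C4 is drawn as a triple bond and N2-N3 as a double bond in the reactants, and in the product C4, C5, N3, N2 and N6 make up the new ring. In kind, the step is a cycloaddition of an azide to a terminal alkyne that gives the 1,5-triazole.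

That leaves us with open questions. How far apart are the atoms of each new bond at the transition state? How much bonding do they carry there? Which partner gives up charge? How high is the barrier? The origin of both energies and geometries is OrbMol v2, a neural network potential. The potential was fitted to ωB97M-V/def2-TZVPD. Energies and geometries both carry a correction from a small network trained on related steps at the potential's target DFT level.

We begin with the distances. C4-N6 at the transition state, 2.19 Å, is longer than C5-N3, 2.07 Å. For comparison, we write beside them C5-N3 at 1.36 Å at the product end of the path and C4-N6 at 1.35 Å at the product end.

Next, a word on terms: charges and Wiberg bond orders stem from GFN2-xTB. The new contacts show C5-N3 with a bond order of 0.31 at the transition state and C4-N6 with a bond order of 0.23. Beside them we note C5-C4 with a bond order of 2.57 and N2-N3 with a bond order of 2.03.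

So which way does charge flow between the partners? The substrate has given up electron density at the saddle point, and the fluorobenzyl azide has taken up electron density at the transition state.

Now we can turn to the energy. Gas-phase electronic energy is meant, counted from the complex of the two partners. The calculation returns an activation barrier of 32.3 kcal/mol. A single conformer and arrangement of the partners was followed, and a lower one may exist.

And where does the step finish? For the step as a whole we write down an energy change of -61.6 kcal/mol between the minima at either end. The drawing leaves out a hydrogen bond from a hydroxyl hydrogen of the substrate to N6, present at the start.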